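What happens to the two partners in this step, `c1c(C#N)cccc1C(Nc1nc2c(n1CCCOC)ncc(c2)C(N(C)[CH:4](C)C)=O)=O.c1cccc2c1C([N:5](C2=O)[O:8])=O>>N([C:4](C)C)(C(c1cc2c(nc1)n(CCCOC)c(n2)NC(=O)c1cc(C#N)ccc1)=O)C.C1(=O)[N:5]([OH:8])C(c2c1cccc2)=O`, and how high is its barrier?

Let us read the drawing carefully. C4 carries H4 and two methyl groups, and it is bonded to an amide nitrogen. That nitrogen also bears a methyl group, and its carbonyl group stands on the fused ring system of the substrate. In the phthalimide oxyl, O8 is bonded to N5, and N5 stands between two carbonyl groups. Comparing the two sides of the drawing, C4-H4 breaks and H4-O8 forms. In the products O8 carries the former H4, and C4 bears the unpaired electron. As drawn, the step is a hydrogen atom transfer to the phthalimide N-oxyl radical.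

Now the geometry. How long are these two bonds on each side, and how long are they at the saddle point? The reactant side has C4-H4 at 1.09 Å at the path's start, and the product side has H4-O8 of length 0.99 Å in the path's last minimum. The saddle point shows H4-O8 of length 1.22 Å and C4-H4 at 1.33 Å. And what about the bond between N5 and the oxygen that receives H4? Across reactant, saddle point and product, the calculation shows N5-O8 measuring 1.25 Å at the path's reactant end, N5-O8 at 1.33 Å in the transition structure and N5-O8 at 1.36 Å at the end of the path.

That leaves the energy. How high does the barrier lie, and where does the step finish? For the energies, the measure is gas-phase free energy (1 atm, 298 K, low modes treated after Grimme), from the partners' complex. The source of structures and energies is the neural network potential OrbMol v2. The potential stands in for ωB97M-V with def2-TZVPD. Each electronic energy includes a correction from a small network trained on similar steps at the potential's target DFT level. The step faces a 23.5 kcal/mol barrier. Overall it carries a 9.2 kcal/mol reaction energy, from the first minimum to the last, where the products stay together as one complex. The start is one located arrangement of the partners, in one conformer, which need not be the lowest. Not drawn is a hydrogen bond at the end, from the former H4 to a carbonyl oxygen (three bonds from C4). The correction enters the electronic energy only, and the thermal terms are the potential's own.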